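`CC(=O)[CH:2]=[N+:8]=[N-:4].C[C:9]#[C:1]C1OCCO1`

Five atoms make up the ring in which the bonds change: C2, N8 and N4 on one partner, C1 and C9 on the other. The reaction as drawn is `CC(=O)[CH:2]=[N+:8]=[N-:4].C[C:9]#[C:1]C1OCCO1>>CC(=O)[C@H:2]1[N:8]=[N:4][C:1](C2OCCO2)=[C:9]1C`. The step drawn here, read from left to right, is a 1,3-dipolar cycloaddition of a diazo compound to an alkyne.

Read the left side first. C2 carries a hydrogen and the carbonyl group, and it is joined to N8, which stands between C2 and the terminal nitrogen N4. N8 bears the positive formal charge and N4 the negative one. C1 and C9 share the triple bond; C9 carries a methyl group, and C1 carries a ring of five atoms with two oxygens in it.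

On the right side, C2, N8, N4, C1 and C9 are closed into one ring. Two bonds form, C2-C9 and N4-C1. C2-N8 drops to a single bond. C1 and C9 are joined by a double bond in the drawn ring, and N8 and N4 by a double bond as well; neither nitrogen carries a formal charge there.

Here the level is B3LYP-D3(BJ)/def2-SVP in the gas phase, energies are told in electronic energy and a barrier is measured from the complex of the two partners, save where something else is named. Charges are IAO charges and bond orders are Wiberg bond orders in the IAO basis.

How far apart do C2 and C9, and N4 and C1, stand on the climb? 25% into the stretch of the path in which the bonds change, the electronic energy at B3LYP-D3(BJ)/def2-SVP in the gas phase stands at 22.7 kcal/mol above the complex of the two partners; C2-C9 is 2.39 Å long (bond order 0.18), N4-C1 is 2.27 Å long (0.20).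

Where does the transition state lie? The transition state comes at 35% of the stretch of the path in which the bonds change. Its shape is s-trans: the oxygen of the carbonyl group on C2 lies on the side of its bond to C2 away from the double bond C2-N8.

How high is the saddle point? For it the calculation gives a barrier of 23.9 kcal/mol above the complex of the two partners, in electronic energy at B3LYP-D3(BJ)/def2-SVP in the gas phase. Right beside it stands a barrier of 25.3 kcal/mol above the complex of the two partners, in electronic energy at ωB97M-V/def2-TZVP//B3LYP-D3(BJ)/def2-SVP in the gas phase.

Is the transition state early or late, going by the forming bonds C2-C9 and N4-C1? Early or late is judged here by the bond orders: on average the two forming bonds have come 29% of their way at the transition state (early under 40%, late over 60%), which makes it early; the place on the way, in per cent of the stretch, is a second measure. Along the path the bonds change in one stage.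

And where do C2-C9 and N4-C1 stand on the far side of the saddle point? 97% into the stretch of the path in which the bonds change, the electronic energy at B3LYP-D3(BJ)/def2-SVP in the gas phase stands at 23.4 kcal/mol below the complex of the two partners; C2-C9 is 1.56 Å long (bond order 0.96), N4-C1 is 1.55 Å long (1.00).

At 97% of that stretch the path is not yet at its end: the energy there lies 14.6 kcal/mol above the minimum at the product end of the path. The step has a reaction energy of -38.0 kcal/mol between the minima at the two ends of the path, in electronic energy at B3LYP-D3(BJ)/def2-SVP in the gas phase.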